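`Fc1c(F)c(F)c([N:8]=[N+:9]=[N-:3])c(F)c1F.CO[C:6](C)=[CH2:4]`

On the azide, N8 carries a benzene ring with five fluorine atoms, N9 stands in the middle of the nitrogen chain and N3 is its free end. On the alkene, C6 bears a methoxy group and a methyl group, while C4 is a methylene end. The step as drawn is `Fc1c(F)c(F)c([N:8]=[N+:9]=[N-:3])c(F)c1F.CO[C:6](C)=[CH2:4]>>CO[C@:6]1(C)[N:3]=[N:9][N:8](c2c(F)c(F)c(F)c(F)c2F)[CH2:4]1`. Two bonds form, N8-C4 and N3-C6, and these close a five-membered ring made of C6, N3, N9, N8 and C4. C4-C6 drops to a single bond, and so does N8-N9.

The step drawn here, read from left to right, is a 1,3-dipolar cycloaddition of an azide to an alkene.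

At the saddle point the reacting atoms form a ring of five atoms. That saddle point and the minima on both sides were optimised at B3LYP-D3(BJ)/def2-SVP, and every other level in this discussion is a single point on those geometries. What does each of the other levels do to the barrier? How high is the barrier at each of them? And what reaction energy goes with each level?

What follows is electronic energy at B3LYP-D3(BJ)/def2-SVP in the gas phase, with each barrier counted from the separated molecules, wherever nothing else is named.

The other levels come one functional at a time, beginning with the level that keeps the basis set of the geometry's own level. Set against B3LYP-D3(BJ)/def2-SVP, PBE0-D3(BJ)/def2-SVP//B3LYP-D3(BJ)/def2-SVP moves the barrier, counted from the separated molecules, by 0.4 kcal/mol: the two values count as about the same; both barriers are in electronic energy in the gas phase. The next level keeps that functional and changes the basis set. Set against B3LYP-D3(BJ)/def2-SVP, PBE0-D3(BJ)/def2-TZVP//B3LYP-D3(BJ)/def2-SVP raises the barrier, counted from the separated molecules, by 3.5 kcal/mol; both barriers are in electronic energy in the gas phase. Three levels remain, all with a second functional, each with its own basis set. Set against B3LYP-D3(BJ)/def2-SVP, ωB97X-D/6-311+G(d,p)//B3LYP-D3(BJ)/def2-SVP raises the barrier, counted from the separated molecules, by 5.2 kcal/mol; both barriers are in electronic energy in the gas phase. The second of the three shares its basis set with the geometry's own level. Set against B3LYP-D3(BJ)/def2-SVP, ωB97X-D/def2-SVP//B3LYP-D3(BJ)/def2-SVP raises the barrier, counted from the separated molecules, by 4.8 kcal/mol; both barriers are in electronic energy in the gas phase. The third completes the series of shifts. Set against B3LYP-D3(BJ)/def2-SVP, ωB97X-D/def2-TZVP//B3LYP-D3(BJ)/def2-SVP raises the barrier, counted from the separated molecules, by 8.9 kcal/mol; both barriers are in electronic energy in the gas phase.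

What, then, are the barriers themselves? One set of structures, the saddle point and the minima on both sides as optimised at B3LYP-D3(BJ)/def2-SVP, gives a barrier in electronic energy above the separated molecules in the gas phase of 17.0 kcal/mol at B3LYP-D3(BJ)/def2-SVP, 17.4 kcal/mol at PBE0-D3(BJ)/def2-SVP, 20.5 kcal/mol at PBE0-D3(BJ)/def2-TZVP, 22.2 kcal/mol at ωB97X-D/6-311+G(d,p), 21.8 kcal/mol at ωB97X-D/def2-SVP and 25.9 kcal/mol at ωB97X-D/def2-TZVP.

Now the reaction energies, in the same order of levels. For the step as drawn, the series opens with a reaction energy of -24.7 kcal/mol at B3LYP-D3(BJ)/def2-SVP in the gas phase, in electronic energy, between the separate, relaxed molecules of the two sides. Next comes a reaction energy of -31.8 kcal/mol at PBE0-D3(BJ)/def2-SVP//B3LYP-D3(BJ)/def2-SVP in the gas phase, in electronic energy, between the separate, relaxed molecules of the two sides. The following entry is a reaction energy of -26.5 kcal/mol at PBE0-D3(BJ)/def2-TZVP//B3LYP-D3(BJ)/def2-SVP in the gas phase, in electronic energy, between the separate, relaxed molecules of the two sides. Of the three remaining levels, the one named first has a reaction energy of -28.9 kcal/mol at ωB97X-D/6-311+G(d,p)//B3LYP-D3(BJ)/def2-SVP in the gas phase, in electronic energy, between the separate, relaxed molecules of the two sides. Then stands a reaction energy of -31.6 kcal/mol at ωB97X-D/def2-SVP//B3LYP-D3(BJ)/def2-SVP in the gas phase, in electronic energy, between the separate, relaxed molecules of the two sides. The series closes with a reaction energy of -24.7 kcal/mol at ωB97X-D/def2-TZVP//B3LYP-D3(BJ)/def2-SVP in the gas phase, in electronic energy, between the separate, relaxed molecules of the two sides.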